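Groups at the reacting atoms first, straight off the drawing: `C[C:9]#[N+:4][N-:7][C:6](CC#N)=[CH2:8]>>C[C:9]1=[N:4][N:7]=[C:6](CC#N)[CH2:8]1`. As drawn, from left to right, this step is a 1,5-electrocyclisation of an N-vinyl nitrile imine. The reactant `[CH2:8]=[C:6](CC#N)[N-:7][N+:4]#[C:9]C` is an open chain, and its five reacting atoms run C9, N4, N7, C6, C8. C9 carries a methyl group and a triple bond to N4. N4 has the formal positive charge and bears nothing beyond its two chain neighbours, C9 and N7. N7 has the formal negative charge and bears no hydrogen, and its other neighbour is C6. C6 bears the cyanomethyl group: a methylene carbon stands between C6 and the cyano group, and the cyano group lies outside the reacting chain. C6 also has a double bond to C8, the terminal methylene with its two hydrogens. The chain's two ends are therefore C9, with its methyl group, and C8, and these two atoms share no bond in the reactant.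

Now the bonds, read from the two sides of the drawing. C9-C8 forms, joining the two ends of the chain. C9-N4 drops from a triple to a double bond. N7-C6 rises to a double bond. C6-C8 drops to a single bond. One bond forms and none breaks. No hydrogen moves, and the methyl group and the cyano group stand unchanged on both sides.

The product `C[C:9]1=[N:4][N:7]=[C:6](CC#N)[CH2:8]1` holds a new five-membered ring of three carbons and two adjacent nitrogens, with no formal charge on it. In that ring C8 is a methylene with single bonds to C9 and C6, C9 still bears the methyl group, C6 still bears the cyanomethyl group, and N4 and N7 bear no substituent.

B3LYP-D3(BJ)/def2-SVP for energies, geometries and harmonic frequencies alike, an ideal gas at 298.15 K and 1 atm; in this class one molecule passes through the saddle point, and barriers count from the reactant at its lowest located minimum. From electronic to Gibbs free energy a barrier adds three changes: zero-point energy, thermal enthalpy, and entropy times minus the temperature. 19.1 kcal/mol in electronic energy, 19.0 kcal/mol in free energy: a correction of -0.1 kcal/mol. 99 reactions of the class are counted: their median correction is +0.7 kcal/mol, and four of five run from -0.1 kcal/mol to +1.2 kcal/mol; here it lies at the lower end of that range. Adding 0.7 kcal/mol to the electronic barrier of each of these reactions gave the one in free energy to within 0.8 kcal/mol in at least four cases in five: the margin to keep. Here: 19.8 kcal/mol by the sum, 19.0 kcal/mol by the calculation: 0.8 kcal/mol apart, inside the margin.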